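The step `C[N:6]=[N+:5]=[N-:8].Fc1cc(F)cc(C[C:1]#[CH:9])c1>>C[n:6]1[n:5][n:8][cH:9][c:1]1Cc1cc(F)cc(F)c1` has to make two bonds, N6-C1 and N8-C9, out of the multiple bonds of an azide and an alkyne. As drawn, from left to right, this step is a 1,3-dipolar cycloaddition of an azide to an alkyne. The left side holds two separate molecules. The first, `C[N:6]=[N+:5]=[N-:8]`, is methyl azide, a chain of three nitrogen atoms, N6, N5 and N8, with a methyl group on N6. N5 carries the formal positive charge and N8 the formal negative charge, and N6-N5 and N5-N8 are both drawn as double bonds. The second, `[CH:9]#[C:1]Cc1cc(F)cc(F)c1`, is a terminal alkyne with its triple bond between C1 and C9. C9 bears a hydrogen atom. C1 bears a methylene group, which links the alkyne to a six-membered carbon ring with fluorine atoms at both positions meta to that link. The right side holds one molecule, `C[n:6]1[n:5][n:8][cH:9][c:1]1Cc1cc(F)cc(F)c1`, a triazole with a five-membered ring of N6, N5, N8, C9 and C1 and with no formal charge. The new bond N6-C1 joins the nitrogen that bears the methyl group to the alkyne carbon that bears the methylene group. The new bond N8-C9 joins the terminal nitrogen of the azide to the alkyne carbon that bears hydrogen. The triple bond of the alkyne and the two double bonds of the azide are gone as drawn, and C1-C9, N6-N5 and N5-N8 stand as bonds of the new ring. The methyl group and the methylene group sit on neighbouring ring atoms, N6 and C1. The comparison is of electronic energies in the gas phase; a reaction energy is the difference between the separate, relaxed molecules of the two sides; only the level of the energy changes: the geometries are those of B3LYP-D3(BJ)/def2-SVP. At B3LYP-D3(BJ)/def2-SVP this step's reaction energy is -76.4 kcal/mol; at B3LYP-D3(BJ)/def2-TZVP it is -68.5 kcal/mol; that is a shift of +7.9 kcal/mol. In this class, with 427 steps counted, the shift has a median of +8.2 kcal/mol, eight of ten from +7.1 kcal/mol to +9.3 kcal/mol; this step, one of those counted, lies inside that span. For a further step in this class, the estimate of the reaction energy at B3LYP-D3(BJ)/def2-TZVP is the value at B3LYP-D3(BJ)/def2-SVP plus 8.2 kcal/mol; the margin is 1.1 kcal/mol, that span's farthest reach from its median; it is the shift's spread that the margin measures: how near either level comes to the true value is another matter. Worked on this step, -76.4 kcal/mol plus 8.2 kcal/mol makes -68.2 kcal/mol; at B3LYP-D3(BJ)/def2-TZVP the calculation gives -68.5 kcal/mol, a gap of 0.3 kcal/mol, inside the margin.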